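Two trifluoromethyl groups and a dioxolane ring sit on or next to the reacting atoms of this step: `FC(F)(F)[C:7]1=[C:9](C(F)(F)F)[C@:1]2(C3OCCO3)O[C@H:5]1[CH:4]=[CH:6]2>>FC(F)(F)[C:7]#[C:9]C(F)(F)F.C1COC([c:1]2o[cH:5][cH:4][cH:6]2)O1`. C7 and C9 each carry a trifluoromethyl group and share a double bond. C1 carries the dioxolane ring, while C5 carries a hydrogen. One oxygen bridges C1 and C5.

Which bonds must change? Read across the arrow, two bonds break: C1-C9 and C5-C7. In the alkyne, C7-C9 rises to a triple bond. In the furan ring, C1-C6 and C4-C5 rise to double bonds, and C6-C4 drops to a single bond.

As drawn, from left to right, this step is a retro-Diels-Alder loss of an alkyne from a 7-oxanorbornadiene to a furan.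

How high should such a step lie? The forecaster pictured a pericyclic fragmentation in which both bonds lengthen in concert. It reasoned that the trifluoromethyl groups would make the alkyne strongly electron poor. That should make loss of the alkyne less favourable than for a plain alkyne. It argued that the furan ring regained would pull the other way. It reasoned that translational entropy would not count on the electronic surface. The forecaster concluded that the fragmentation should end uphill on that surface. It thought the barrier should pay for two sigma bonds breaking at once, and that the furan ring building up at the transition state would offset part of that cost.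

How high is the climb? Barriers are counted from the reactant at its lowest located minimum; unless something else is named they are given in electronic energy, in the gas phase, at ωB97M-V/def2-TZVP//B3LYP-D3(BJ)/def2-SVP. The calculation gives a barrier in electronic energy above the reactant at its lowest located minimum at ωB97M-V/def2-TZVP//B3LYP-D3(BJ)/def2-SVP in the gas phase that comes to 39.9 kcal/mol. The blind forecast of 32.0 kcal/mol for the barrier in electronic energy above the reactant at its lowest located minimum at ωB97M-V/def2-TZVP//B3LYP-D3(BJ)/def2-SVP in the gas phase lies 7.9 kcal/mol under the calculated value.

From where is that climb counted? This step starts from one molecule. The minimum at the reactant end of the path is a starting point of its own. That minimum carries a barrier in electronic energy above the minimum at the reactant end of the path at ωB97M-V/def2-TZVP//B3LYP-D3(BJ)/def2-SVP in the gas phase that comes to 39.9 kcal/mol.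

What do other levels make of the same saddle point? The barrier in electronic energy above the reactant at its lowest located minimum in the gas phase, always with the saddle point and the minima on both sides as optimised at B3LYP-D3(BJ)/def2-SVP, comes to 34.3 kcal/mol at B3LYP-D3(BJ)/def2-SVP, 31.1 kcal/mol at B3LYP-D3(BJ)/def2-TZVP, 36.0 kcal/mol at M06-2X/def2-TZVP, 37.5 kcal/mol at PBE0-D3(BJ)/def2-TZVP and 39.9 kcal/mol at ωB97M-V/def2-TZVP. Each shift below is taken against the level of the geometry. In electronic energy in the gas phase, the change from B3LYP-D3(BJ)/def2-SVP to B3LYP-D3(BJ)/def2-TZVP//B3LYP-D3(BJ)/def2-SVP lowers the barrier, counted from the reactant at its lowest located minimum, by 3.2 kcal/mol. In electronic energy in the gas phase, the change from B3LYP-D3(BJ)/def2-SVP to M06-2X/def2-TZVP//B3LYP-D3(BJ)/def2-SVP raises the barrier, counted from the reactant at its lowest located minimum, by 1.7 kcal/mol. In electronic energy in the gas phase, the change from B3LYP-D3(BJ)/def2-SVP to PBE0-D3(BJ)/def2-TZVP//B3LYP-D3(BJ)/def2-SVP raises the barrier, counted from the reactant at its lowest located minimum, by 3.2 kcal/mol.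

Where does the step lead? This path shows a reaction energy in electronic energy between the minima at the two ends of the path at ωB97M-V/def2-TZVP//B3LYP-D3(BJ)/def2-SVP in the gas phase that comes to 20.8 kcal/mol. It also shows a reaction energy in electronic energy between the minima at the two ends of the path at B3LYP-D3(BJ)/def2-SVP in the gas phase that comes to 15.4 kcal/mol. The products reach a reaction energy in electronic energy between the separate, relaxed molecules of the two sides at ωB97M-V/def2-TZVP//B3LYP-D3(BJ)/def2-SVP in the gas phase that comes to 27.3 kcal/mol. The blind forecast of 13.0 kcal/mol for the reaction energy in electronic energy between the separate, relaxed molecules of the two sides at ωB97M-V/def2-TZVP//B3LYP-D3(BJ)/def2-SVP in the gas phase lies 14.3 kcal/mol under the calculated value.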